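Both ring systems, the methoxy group and the naphthalene on its amine link all stay the same on both sides of the step. You asked what it takes to turn one ring past the other in this molecule: `c12n[cH:1][n:5]([c:4]2[cH:2]cc(c1)Nc1cc2ccccc2cc1)-[c:7]1[c:10]([O:9]C)ccc[cH:3]1`. Read the drawing in order: a benzene ring with its methoxy group, then an imidazole ring fused to a benzene ring, and finally the amine link out to the naphthalene. Put a finger on N5-C7, the bond that joins the imidazole nitrogen to the methoxy-bearing ring, for that is the moving part. No bond forms or breaks: this is the passage of two joined aromatic rings through one plane. Now read the atoms that flank that bond. Around N5-C7, C1 bears a hydrogen, C4 belongs to a fused ring, C3 bears a hydrogen and C10 bears a methoxy group. In the flat form C4 lines up with C3, and C1 with C10. The source of both geometries and energies is the neural network potential OrbMol v2.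

The forecaster noted that just a single ortho position on the methoxy-bearing ring carried a substituent, and took this for a lightly blocked axis. The forecaster placed the main cost of the flat form on the benzo side, where H2 pointed towards H3 in a bay-like contact, though the outward splay of the bonds on the five-membered ring was thought to relieve it somewhat. On the other side, O9 faced H1, a fairly acidic hydrogen between the ring nitrogens, and that contact was judged only mildly repulsive and perhaps weakly attractive, with the methyl lying away from the axis in the plane of its ring. Flattening was also credited with some conjugation between the nitrogen system and the aryl ring, which was thought to offset part of the strain. The ortho oxygen was expected to push the rings further apart than in the plain phenyl analogue, leaving the start strongly twisted. The barrier was pictured as modest, dominated by the contact between H2 and H3 and raised a little by the crowding around the oxygen.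

Now set the calculation beside that forecast, beginning with the angle of the turn. The twist about N5-C7 passes from about 55° through 1° in the transition structure to about 55°. The guess for the twist at the start, 57°, lay about 2° too wide. At the saddle point the torsion C4-N5-C7-C10 comes to -179°. Next find H2, which rides on the ring carbon bonded to C4, and H3, which rides on C3. At the transition state, where C4 meets C3, H2···H3 is down to 1.70 Å. On the opposite edge, O9 joins C10 to its methyl group, and H1 sits between the ring nitrogens. Where C1 passes C10, H1···O9 closes to 1.99 Å at the saddle. Then check the bond itself and the angle at its nitrogen end. At the start N5-C7 is 1.42 Å, at the transition state 1.43 Å, at the end 1.42 Å. The angle C1-N5-C7 passes from 127° at the start to 126° at the saddle and to 127° at the end. That completes the geometry, and the energies come last. Gas-phase electronic energy is meant, measured from the first minimum. Turning through the saddle point costs an 8.1 kcal/mol barrier. The path was traced from one initial conformer. The forecast of 4.5 kcal/mol for the barrier proved 3.6 kcal/mol too low. The potential was trained to match ωB97M-V with def2-TZVPD. The end minus the start comes to 0.0 kcal/mol, and the two count as level. Only this passage was computed, not the one that brings C4 past C10.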